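`C[C:2](C)=[CH:3]N.C[C:4](=O)[NH2:9]`

The bonds to be made and broken here run between the labelled atoms C2, C3, C4 and N9 of this reaction: `C[C:2](C)=[CH:3]N.C[C:4](=O)[NH2:9]>>C[C:4](=O)[C:2](C)(C)[CH:3](N)[NH2:9]`. Sorted by what happens to the bonds, this step stands with steps that start from two molecules, from a public data set, recomputed at one level, in which likewise a carbon-carbon bond forms, a carbon-nitrogen bond forms, a carbon-nitrogen bond breaks and a carbon-carbon double bond becomes a single bond. Of a structure only the changing bonds, and which of them have an atom in common, decide on membership; 10 non-hydrogen atoms is the largest member's size. Two small molecules go in. The enamine `C[C:2](C)=[CH:3]N` has a carbon-carbon double bond between C2 and C3. C2 carries two methyl groups, and C3 carries one hydrogen and an amino group. The amide `C[C:4]([NH2:9])=O` is acetamide: C4 carries a methyl group and a carbonyl oxygen, and its remaining bond goes to N9, the nitrogen of the primary amide. C4-N9 breaks, and this parts the amide into an acetyl group and an amino group. C4-C2 forms, and the acetyl group is attached to the carbon with the two methyl groups. N9-C3 forms, and the nitrogen is attached to the carbon that carries the enamine's amino group. C2-C3 drops to a single bond. At the saddle point the reacting atoms C2, C3, N9 and C4 form a ring of four atoms. What is new in the product `C[C:4](=O)[C:2](C)(C)[CH:3](N)[NH2:9]` is a ketone whose carbonyl carbon C4 is bonded to C2, a C2 that bears four carbons and no hydrogen, and a C3 that bears two amino groups and one hydrogen. B3LYP-D3(BJ)/def2-SVP for energies, geometries and harmonic frequencies alike, ideal gases at 298.15 K and 1 atm each; in this class two molecules meet at the saddle point, and barriers count from the separated molecules. A Gibbs free energy of activation adds to the electronic barrier the changes in zero-point energy, thermal enthalpy and, times minus the temperature, entropy. For this step the calculation gives 43.2 kcal/mol in electronic energy and 60.5 kcal/mol in free energy: its correction is +17.3 kcal/mol. +16.8 kcal/mol is the entropy term by itself: where two molecules moved and turned freely, one unit does so at the saddle point, and the rest has become vibration. 210 steps counted for the class: a median correction of +14.1 kcal/mol, four in five between +12.6 kcal/mol and +15.5 kcal/mol; this step's correction lies over that range. For a further step of the class: its electronic barrier plus 14.1 kcal/mol, margin 1.5 kcal/mol: enough in at least four of five counted steps. On this step the rule predicts 57.3 kcal/mol, the calculation finds 60.5 kcal/mol, 3.2 kcal/mol away, outside the margin.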